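The reactant `C#[C:2][C:3](C)([CH:7]=[O:1])[NH:8]C` has one quaternary carbon, C3, that carries four different neighbours: a methyl group, the ethynyl group through C2, the aldehyde carbon C7 with its oxygen O1, and the nitrogen N8, which bears a methyl group and the hydrogen H8. The product `C#[C:2][CH:7]([OH:1])/[C:3](C)=[N:8]/C` keeps all these atoms but joins them differently.

Which bonds have to change? C3-C2 breaks and C7-C2 forms, so the ethynyl group moves to the neighbouring carbon. N8-H8 breaks and O1-H8 forms, so the hydrogen passes from nitrogen to oxygen. As drawn, C3-N8 rises to a double bond and C7-O1 drops to a single bond. The reacting atoms form a ring of six atoms at the transition state.

What would one expect from the structures alone? The forecaster reasoned that the lone pair on nitrogen pushes the ethynyl group off C3 toward the carbonyl carbon. It reasoned that positive character at C3 and negative character at O1 should build up during this shift, and that this separation of charge should then pull H8 across. The carbon shift was therefore expected to come ahead of the hydrogen transfer, with the hydrogen expected to finish its move only once the ethynyl group had crossed. From this offset the forecaster inferred a path in two stages through one saddle point. The forecaster judged the reaction to be close to thermoneutral, so the transition state should be central. The forecaster argued that a neutral, uncatalysed shift with a bridging carbon and an accompanying hydrogen transfer should cost a great deal of energy.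

Two conventions are needed for the walk along the path. On energies, barriers are counted from the minimum at the reactant end of the path; unless something else is named they are given in electronic energy, in the gas phase, at B3LYP-D3(BJ)/def2-SVP. On bonding, bond orders are Wiberg bond orders in the IAO basis.

Where do the two carbon-carbon contacts of C2 stand on the way up, and where is H8? The calculation finds that at 25% of the stretch of the path in which the bonds change the electronic energy at B3LYP-D3(BJ)/def2-SVP in the gas phase is 32.3 kcal/mol above the minimum at the reactant end of the path, with C7-C2 at 1.98 Å (bond order 0.27), O1-H8 at 2.07 Å (0.04), C3-C2 at 1.86 Å (0.56), N8-H8 at 1.02 Å (0.85).

Where does the top of the path lie? According to the calculation, the transition state lies at 42% of the stretch of the path in which the bonds change. On its position: the blind forecast that the transition state would be central does not hold: judged by how far the bond changes have come, the transition state is early.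

How high is that top? The calculation gives a barrier of 37.4 kcal/mol in electronic energy above the minimum at the reactant end of the path at B3LYP-D3(BJ)/def2-SVP in the gas phase. On the same geometries it gives a barrier of 39.4 kcal/mol in electronic energy above the minimum at the reactant end of the path at ωB97M-V/def2-TZVP//B3LYP-D3(BJ)/def2-SVP in the gas phase. On the height: the blind forecast of 40.0 kcal/mol for the barrier in electronic energy above the minimum at the reactant end of the path at B3LYP-D3(BJ)/def2-SVP in the gas phase came out 2.6 kcal/mol too high.

What remains to be looked at beyond the top is the hydrogen between N8 and O1. For the bond to nitrogen, N8-H8 reaches half of its change at 86% of the stretch of the path in which the bonds change, and for the bond to oxygen, O1-H8 reaches half of its change at 87% of that stretch. Near the product end the calculation finds that at 98% of the stretch of the path in which the bonds change the electronic energy at B3LYP-D3(BJ)/def2-SVP in the gas phase is 10.7 kcal/mol above the minimum at the reactant end of the path, with C7-C2 at 1.49 Å (bond order 0.99), O1-H8 at 1.01 Å (0.69), C3-C2 at 2.26 Å (0.04), N8-H8 at 1.61 Å (0.18).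

In what sequence do the breaking bonds at carbon and at nitrogen change? On the sequence: the blind forecast that C3-C2 would change before N8-H8 along the path holds: along the path C3-C2 changes before N8-H8.

Does that sequence divide the path? On its shape: the forecast that the path would run in two stages does not hold: the path runs in one stage.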